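Which bonds have to change in `COC[C:5]1=[CH:4][CH2:6][S:8](=O)(=O)[CH2:3][CH:2]=[CH:7]1>>COC/[C:5]([CH:4]=[CH2:6])=[CH:7]/[CH:2]=[CH2:3].O=[S:8]=O`?

C6-S8 and C3-S8 have to break, and no bond forms between atoms that were unbonded. The step drawn here, read from left to right, is a cheletropic loss of sulfur dioxide from a 2,7-dihydrothiepine 1,1-dioxide to a hexa-1,3,5-triene whose middle double bond is cis along the chain. The reactant is a seven-membered ring of six carbon atoms and the sulfur S8, which bears two doubly bonded oxygen atoms. On either side of S8 stands a methylene carbon: C6, joined to C4, and C3, joined to C2. C4-C5 and C7-C2 are drawn double, with C5-C7 a single bond between them. C4, C2 and C7 each bear one hydrogen, and C5 bears a methoxymethyl group. S8 leaves with both of its oxygen atoms as sulfur dioxide, a molecule of its own. The ring opens into a chain of six carbon atoms, running from C6 through C4, C5, C7 and C2 to C3. Each of C6-C4, C5-C7 and C2-C3 rises to a double bond, while C4-C5 and C7-C2 each drops to a single bond. C6 and C3 are now methylene ends that bear no sulfur.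

The two barriers are taken from the reactant at its lowest located minimum; one level serves throughout, B3LYP-D3(BJ)/def2-SVP in the gas phase, for geometries and harmonic frequencies too; in this class one molecule passes through the saddle point. To the electronic barrier is added the change in zero-point energy, the energy that a molecule's vibrations keep even at absolute zero. -3.0 kcal/mol: that is the correction of this step, whose barrier is 21.2 kcal/mol in electronic energy and 18.2 kcal/mol with zero-point energy. Among 109 steps of this class the correction runs from -3.0 kcal/mol to -2.5 kcal/mol in four cases of five, with -2.7 kcal/mol as its median; the step told here lies at the lower end of that range. On a further step of the class take 2.7 kcal/mol off the electronic barrier and keep a margin of 0.3 kcal/mol: that held in at least four of five counted steps. Here: 21.2 kcal/mol less 2.7 kcal/mol leaves 18.5 kcal/mol, against 18.2 kcal/mol computed: 0.3 kcal/mol apart, inside the margin. On the same geometries the more reliable ωB97M-V/def2-TZVP gives this step an electronic barrier of 38.2 kcal/mol.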